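Start with the groups around the reacting atoms in `CC[C@H]1[C@H]([N+](=O)[O-])[C@H:2]2[C:5](=O)[O:6][C@@H:1]1[CH:8]=[CH:4]2>>O=[C:5]=[O:6].CC[C@H]1[C@H]([N+](=O)[O-])[CH:2]=[CH:4][CH:8]=[CH:1]1`. As drawn, from left to right, this step is a retro-Diels-Alder loss of carbon dioxide from the bicyclic adduct of a 2-pyrone and an alkene. C1 and C2 are the two bridgeheads of the bicycle, and each carries one hydrogen. C1 holds the ring oxygen O6 and the alkene carbon C8, and its third ring neighbour carries the ethyl group. C2 holds the carbonyl carbon C5 and the alkene carbon C4, and its third ring neighbour carries the nitro group. The ethyl-bearing and nitro-bearing carbons are bonded to each other and form the saturated bridge between C1 and C2. C5 and O6 form the ester bridge, and C4 and C8 form the alkene bridge. Two bonds break: C2-C5 and C1-O6. Carbon dioxide leaves with C5, O6 and the carbonyl oxygen, and O6-C5 rises to a double bond. In the remaining six-membered ring, C2-C4 rises to a double bond, C8-C1 rises to a double bond, and C4-C8 drops to a single bond. The structures are the gas-phase ones throughout, and a solvent model is laid on them in single-point calculations; one level serves throughout, B3LYP-D3(BJ)/def2-SVP, and the energies are electronic; every barrier is taken from the reactant at its lowest located minimum. This step has a barrier of 31.0 kcal/mol in the gas phase and one of 29.1 kcal/mol in a conductor-like polarizable continuum model of acetonitrile, a shift of -1.9 kcal/mol with the change of medium. Among the steps counted for the class, 400 in all, a median shift of -1.8 kcal/mol is found, and a span of -2.4 kcal/mol to -0.8 kcal/mol for eight of ten; this step is one of the counted; it lies within that span. If a further step of this class is in question, take 1.8 kcal/mol off the value in the gas phase, and the result estimates that step's barrier in the conductor-like model of acetonitrile, the margin being 1.0 kcal/mol (so far does the span reach from its median); the margin speaks of the shift alone and leaves open whether the continuum model is right; the margin of this class is larger than half of its median shift (1.0 kcal/mol against 1.8 kcal/mol): in eight of ten counted steps the barrier shifts the same way, by -2.4 kcal/mol at one end and -0.8 kcal/mol at the other. With this step's own numbers the rule reads 31.0 kcal/mol less 1.8 kcal/mol, or 29.2 kcal/mol, and the calculation in the conductor-like model of acetonitrile has 29.1 kcal/mol, and that leaves 0.1 kcal/mol, inside the margin; the barrier in the gas phase, left as it is, lies 1.9 kcal/mol from the value computed in the conductor-like model of acetonitrile. B3LYP-D3(BJ)/def2-SVP puts this step's gas-phase barrier too low: on the same geometries ωB97M-V/def2-TZVP gives 38.0 kcal/mol.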